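What could the forecaster see? Only the drawn structures, the list of bonds that change, and the questions put to it. No number of any calculation was before it. The reactant is `C[NH:9][NH:4][CH:2](O)[CH2:7]C`, and the products are `C/[N:9]=[NH+:4]/[CH-:2]O` and `C[CH3:7]`.

What do the drawings say by themselves? In the reactant H9 sits on N9, and C7 is bonded to C2, the carbon that bears the hydroxyl group. In the products the former H9 sits on C7, in ethane. Between the two pictures C7-H9 forms, C2-C7 breaks and N9-H9 breaks. The fragment that remains is drawn with a positive formal charge on N4 and a negative one on C2. The reacting atoms form a ring of five atoms at the transition state.

How did the forecaster reason toward the barrier? The forecaster judged the five-membered arrangement to be poorly aligned for handing a hydrogen to carbon. It reasoned that a strong carbon-carbon single bond had to be given up as well. The forecaster thought that the charge-separated product would receive scant help from its hydroxyl and methyl groups. From these three points it expected a very high barrier.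

How did it reason toward the look of the transition state? The forecaster argued that the reactant was an ordinary saturated hydrazine and that the step should therefore cost much energy. It inferred that the transition state would be late. The C2-C7 bond was expected to be far toward breaking, and the N9-H9 bond was expected to be far stretched.

The RGD1 data set gives the saddle point and the energies: electronic energies at B3LYP-D3/TZVP in the gas phase, each side as the set optimised it, each molecule on its own. Ours, on the set's geometries, are the bond orders (Wiberg, IAO basis) and the IAO charges, at B3LYP-D3(BJ)/def2-SVP. The set assigned the saddle point to this reaction with a trained classifier, and it reports no path followed from it at a DFT level.

How long are the two breaking bonds at the saddle point? The optimised structure has C2-C7 at 2.50 Å at the transition state. On this carbon-carbon distance, the forecast of 2.20 Å for C2-C7 came out 0.30 Å too short. The bond from nitrogen to hydrogen comes next: the same structure shows N9-H9 at 1.24 Å. The forecast of 1.40 Å for N9-H9 came out 0.16 Å too long. The new bond completes the ring, with C7-H9 at 1.49 Å.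

What do the bond orders add? Comparing the two breaking bonds, the bond order of N9-H9 at the transition state, 0.54, is larger than that of C2-C7, 0.32. The forming bond appears with a C7-H9 bond order of 0.39 at the transition state. The bond between C2 and N4, drawn single on both sides, is found with a C2-N4 bond order of 1.30.

How high is the barrier? The calculation gives a barrier of 69.8 kcal/mol above the reactant. As for that height, the blind forecast of 70.0 kcal/mol for the barrier came out 0.2 kcal/mol too high, which counts as a hit. The two sides of the reaction are set apart by a reaction energy of 41.3 kcal/mol. For the way back there is a 28.4 kcal/mol reverse barrier above the separate products.

How far has each bond come at the saddle point? Bond by bond: C2-C7 has made 67% of its change in bond order at the transition state, and N9-H9 has made 41% of its change in bond order. For the forming bond, C7-H9 has made 40% of its change in bond order. Over all of them, the three forming and breaking bonds have made 49% of their change in bond order on average. On where the transition state stands between the two sides, the blind forecast that the transition state would be late does not hold: the transition state is central.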